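How high is the barrier in this molecule? The answer starts from the drawing: `c1(n[n:4]([CH:2]2[CH2:5][CH2:8][NH:7][CH2:6][CH2:3]2)nc1O)Cc1ccc2ccccc2c1`. A saturated ring holds N7, which bears H7, and C2, which bears N4 of an aromatic triazole ring; that triazole also carries a hydroxyl group and a naphthylmethyl arm. The atoms in motion are the ring atoms C3-C6-N7-C8-C5-C2. The step is a piperidine ring leaving its chair. H7 on N7 is axial and N4 on C2 is equatorial in the starting chair. The neural network potential OrbMol v2 produced energies and geometries. The ring sets out as a chair and ends as a twist-boat.

The forecaster began from the ordinary chair-to-twist-boat profile of a cyclohexane ring, where the barrier comes from forcing a half-chair-like arrangement with several torsions near eclipsing at once, and where the end point keeps part of that strain along with some flagpole crowding. N7 was judged to soften this profile a little, as it carries only H7 and a lone pair and thus has fewer eclipsing hydrogen pairs around it. It was also thought able to adjust its pyramid during the motion for some extra relief. The forecaster took axial H7 to be probably slightly worse than equatorial, which raised the start and trimmed both numbers by a small amount. The triazole at C2 was expected to stay pseudo-equatorial and add little strain, although its place across the ring from N7 and its rotation might cost a small amount. The hydroxyl group and the naphthylmethyl arm were left to follow along, far from the ring. The forecaster therefore settled on a barrier somewhat below that of the all-carbon ring, with a twist-boat lying at about half that height.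

Barriers count from the starting form, in gas-phase electronic energy, unless noted. The computation gives a barrier of 11.6 kcal/mol in electronic energy. The barrier belongs to one starting conformer. On the barrier in electronic energy the forecaster said 10.2 kcal/mol, which is 1.4 kcal/mol too low. The potential was trained to match ωB97M-V in def2-TZVPD. Thermal corrections give a free energy barrier of 10.8 kcal/mol at 298 K (low modes treated after Grimme). The profile also holds a barrier of 6.0 kcal/mol in electronic energy for the way back. The step ends 5.6 kcal/mol above its start in electronic energy. In free energy at 298 K the end lies at 5.5 kcal/mol against the start. The forecast of 5.4 kcal/mol for the end minus the start in electronic energy proved 0.2 kcal/mol too low. At the saddle point the total of the bond angles around N7 comes to 350°; it is about 330° in the chair and about 335° in the twist-boat. The total pucker of the ring reads 0.59 Å at the saddle, against 0.55 Å in the chair and 0.80 Å in the twist-boat. The step stops short of the other chair, which was not computed.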